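How far along its path does the saddle point of this step lie, and does the step stand with the others of its class?

That is a good thing to ask, and we can start patiently from the drawing, with no energy in sight yet. Here is the reaction as drawn: `[CH:6]#[N+:7][CH2-:3].CCS[CH:1]=[CH2:4]>>CCS[C@H:1]1[CH:6]=[N:7][CH2:3][CH2:4]1`.

Take the left-hand molecule atom by atom. C6 carries one hydrogen and is joined to N7 by a triple bond. N7 carries no hydrogen and holds the formal positive charge. Its other neighbour is C3, a methylene end that holds the formal negative charge. So this chain has three atoms, and its two end atoms, C6 and C3, carry hydrogens and no other group.

Now the second molecule. C1 carries one hydrogen and a sulfur atom, and that sulfur bears an ethyl group. C4 is a bare methylene end, with two hydrogens and no other group. The one substituent at the reacting atoms of this step therefore stands on C1: the sulfur sits directly on that carbon, and the ethyl group sits on the sulfur.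

As drawn, from left to right, this step is a 1,3-dipolar cycloaddition of a nitrile ylide to an alkene.

Let us walk through what the drawing asks for. Two bonds form. C6-C1 forms between the ylide end with one hydrogen and the alkene carbon with the sulfur. C3-C4 forms between the two methylene ends. C1-C4 drops to a single bond. N7-C3 is drawn as a single bond on both sides of the arrow.

Now look at the product. It holds a five-membered ring of four carbons and one nitrogen. Going round it, you meet C1, C6, N7, C3, C4 and then C1 again. N7 stands between C6 and C3, and C4 stands between C3 and C1. C6 is drawn with a double bond to N7, and the formal charges are gone. C6 keeps its hydrogen, and C3 and C4 keep two hydrogens each. C1 keeps its hydrogen and its sulfur with the ethyl group. It now has four different neighbours and is drawn with one specified configuration. All the atoms of both molecules stand in the product.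

How far a bond has come means the share that it has made of its change in Wiberg bond order between the path's two ends; energies are electronic, at B3LYP-D3(BJ)/def2-SVP, in the gas phase, counted from the complex of the two partners. 10.4 kcal/mol up to the saddle point, -63.0 kcal/mol from end to end of the path. At the saddle point C6-C1 measures 2.42 Å (bond order 0.23) and C3-C4 measures 2.45 Å (bond order 0.26). The 166 steps of its class, computed alike, have a median of 23% for how far the two forming bonds have come at the saddle point, and eight of ten lie between 17% and 27%; here it is 25% on the mean: this step lies inside that span. Up to a reaction energy of -61.9 kcal/mol, their median, these steps make up the more downhill half, with saddle points at a median of 22%; the other half at 24%: in this class the bonds have come less far at the saddle points of the more downhill steps; this step is of the more downhill half. Three classes computed alike, in the order of their median reaction energies, each with that median and with the median of how far the bonds have come at its saddle points: this step's class, 166 steps: -61.9 kcal/mol, 23%; a 4 pi electrocyclic ring closure of a pentadienyl cation, 43 steps: -19.5 kcal/mol, 29%; a 1,3-shift of a silyl group from nitrogen to oxygen, 46 steps: +9.2 kcal/mol, 51%. For steps of this kind the more reliable ωB97M-V/def2-TZVP puts the reaction energy about 8 kcal/mol lower than B3LYP-D3(BJ)/def2-SVP does, which would make it about -71 kcal/mol for this step. At ωB97M-V/def2-TZVP the median reaction energy for this step's class would be about -70 kcal/mol in place of -61.9 kcal/mol.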